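A: Start with the drawing. `Clc1ccccc1/[CH:7]=[CH:5]/[O:6][CH2:8][C:1]#[CH:9]>>Clc1ccccc1[C@@H:7]([CH:9]=[C:1]=[CH2:8])[CH:5]=[O:6]` has a 2-chlorophenyl group on C7, and the other member, `c1ccc(O/[CH:7]=[CH:5]/[O:6][CH2:8][C:1]#[CH:9])cc1>>c1ccc(O[C@@H:7]([CH:9]=[C:1]=[CH2:8])[CH:5]=[O:6])cc1`, has a phenoxy group on that same carbon.

B: Is C7 one of the reacting atoms?

A: It is. C7-C9 forms, O6-C8 breaks, and the reacting atoms make a ring of six atoms at the transition state. Around that ring, C5-O6 rises to a double bond, C8-C1 rises to a double bond, C1-C9 drops from a triple to a double bond, and C7-C5 drops to a single bond. The group that varies sits directly on a carbon that gains a bond.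

B: What would one have expected from those structures alone?

A: The forecaster pictured partial negative charge on C7 at the transition state. It reasoned that the 2-chlorophenyl ring would delocalise that charge. It expected the lone pair of the phenoxy oxygen to raise the electron density at C7, and that donation should work against the charge. The forecaster concluded that the 2-chlorophenyl member would have the lower barrier, and it guessed a figure for the gap. Unless something else is named, an energy here is an electronic energy at ωB97M-V/def2-TZVP on geometries from B3LYP-D3(BJ)/def2-SVP in the gas phase, and a barrier is counted from the reactant at its lowest located minimum. The blind forecast that the 2-chlorophenyl member would have the lower barrier does not hold: the barrier in electronic energy above the reactant at its lowest located minimum at ωB97M-V/def2-TZVP//B3LYP-D3(BJ)/def2-SVP in the gas phase for the phenoxy member, 29.6 kcal/mol, is lower than that for the 2-chlorophenyl member, 31.5 kcal/mol. For the size of the gap, the blind forecast of 3.0 kcal/mol for the gap by which the 2-chlorophenyl member would lie below the other, both barriers taken in electronic energy above the reactant at its lowest located minimum at ωB97M-V/def2-TZVP//B3LYP-D3(BJ)/def2-SVP in the gas phase, came out 4.9 kcal/mol too large.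

B: What separates the two members, then?

A: In the calculation, the barrier in electronic energy above the reactant at its lowest located minimum at ωB97M-V/def2-TZVP//B3LYP-D3(BJ)/def2-SVP in the gas phase of the 2-chlorophenyl member lies 1.9 kcal/mol above that of the phenoxy member.

B: What does the method behind the geometries give for the pair?

A: The barrier in electronic energy above the reactant at its lowest located minimum at B3LYP-D3(BJ)/def2-SVP in the gas phase for the phenoxy member, 24.0 kcal/mol, is lower than that for the 2-chlorophenyl member, 27.1 kcal/mol.

B: Now the transition states. The group sits on C7. Take C7-C9.

A: C7-C9 at the transition state of the phenoxy member, 2.30 Å, is longer than that bond at the transition state of the 2-chlorophenyl member, 2.23 Å.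

B: And the breaking bond, O6-C8?

A: The bond orders are of Wiberg's kind, in the IAO basis, at B3LYP-D3(BJ)/def2-SVP. The two members are about the same in the O6-C8 distance, the share of its change in bond order that C7-C9 has made and the share of its change in bond order that O6-C8 has made, all at the transition state.

B: Within the phenoxy member, how do the two bonds stand against each other?

A: At the transition state of the phenoxy member, O6-C8 is further along than C7-C9.

B: Where on the path do the saddle points lie?

A: The transition state is early in both members.

B: And where does the step end?

A: The step ends at `C=C=C[C@@H](C=O)c1ccccc1Cl` and at `C=C=C[C@@H](C=O)Oc1ccccc1`. The reaction energy in electronic energy between the separate, relaxed molecules of the two sides at ωB97M-V/def2-TZVP//B3LYP-D3(BJ)/def2-SVP in the gas phase for the 2-chlorophenyl member, -20.3 kcal/mol, is higher than that for the phenoxy member, -24.5 kcal/mol.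

B: Does the C7-C9 distance at the transition state go along with the barrier here?

A: In this pair the lower barrier in electronic energy above the reactant at its lowest located minimum at ωB97M-V/def2-TZVP//B3LYP-D3(BJ)/def2-SVP in the gas phase goes with the longer C7-C9 distance at the transition state.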